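I start with the drawn reactant, `C#[C:4][C:9](=C)[C:2](N)=[O:8]`. C9 is an alkene carbon. It carries three things: a methylene end, the ethynyl group through C4, and the amide carbon C2. C2 bears an amino group and the carbonyl oxygen O8. The product is `C#[C:4][O:8][C:2](N)=[C:9]=C`. There the ethynyl group sits on O8, and C9 is the middle carbon of an allene.

I list the changes. C4-O8 forms. C9-C4 breaks. C2-O8 drops to a single bond. C2-C9 rises to a double bond. The four reacting atoms C4, C9, C2 and O8 form a ring of four atoms at the transition state. The ethynyl group moves from one end of a three-atom chain to the other.

What would someone say from the structures alone? The forecaster reasoned that the migrating carbon must keep partial bonding to both ends across a small ring with poor overlap. It thought that the in-plane pi orbital of the ethynyl group and the amino group on C2 would help somewhat. The forecaster judged the product to be a less stabilised arrangement than the conjugated reactant, so the step should run uphill. An uphill step was expected to push the transition state toward the product side. The forecaster argued that the migrating carbon stays bonded to both ends throughout, so the two bonds should change in a coupled manner. It expected no intermediate and no plateau. From these points the forecaster inferred its value for the barrier.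

Now I walk the path. I fix the conventions: energies are given in electronic energy at B3LYP-D3(BJ)/def2-SVP in the gas phase, unless something else is named, and a barrier is counted from the minimum at the reactant end of the path. Also, charges are IAO charges and bond orders are Wiberg bond orders in the IAO basis.

I go straight to the top and look at how C4 is shared between O8 and C9. In the calculation, at 68% of the stretch of the path in which the bonds change the electronic energy at B3LYP-D3(BJ)/def2-SVP in the gas phase is 90.7 kcal/mol above the minimum at the reactant end of the path, with C4-O8 at 1.42 Å (bond order 0.89), C9-C4 at 1.90 Å (0.48). That is the saddle point, and I commit to it as my reference.

Its place on the path: the blind forecast that the transition state would be late holds: judged by how far the bond changes have come, the transition state is late.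

Next I ask which of the two bonds at C4 moves when. The forecast that the two bonds would change together along the path does not hold: along the path C9-C4 lags behind C4-O8.

Is there any pause along the way? On the course of the path, the forecast that the path would run in one stage holds: along the path the bonds change in one stage.

Then I move to the product end and look at the same two distances. Close to the end of the stretch, at 98% of the stretch of the path in which the bonds change the electronic energy at B3LYP-D3(BJ)/def2-SVP in the gas phase is 74.8 kcal/mol above the minimum at the reactant end of the path, with C4-O8 at 1.33 Å (bond order 1.07), C9-C4 at 2.28 Å (0.08).

What remains is the height. The path's own top corresponds to a 90.7 kcal/mol barrier in electronic energy above the minimum at the reactant end of the path at B3LYP-D3(BJ)/def2-SVP in the gas phase. A single-point energy on the same geometries yields a 95.6 kcal/mol barrier in electronic energy above the minimum at the reactant end of the path at ωB97M-V/def2-TZVP//B3LYP-D3(BJ)/def2-SVP in the gas phase. As for the height, the blind forecast of 50.0 kcal/mol for the barrier in electronic energy above the minimum at the reactant end of the path at B3LYP-D3(BJ)/def2-SVP in the gas phase came out 40.7 kcal/mol too low.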